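Look at the reaction as drawn: `C[c:10]1[n:6][n:9][cH:2][n:4][n:1]1.COB(OC)[C:8]#[CH:7]>>COB(OC)[C:8]1=[CH:7][C@@H:2]2[N:9]=[N:6][C@@:10]1(C)[N:1]=[N:4]2`. The step drawn here, read from left to right, is a Diels-Alder reaction of an azine with an alkyne. What sits at the reacting atoms? In the azine, C10 carries a methyl group and C2 carries a hydrogen. In the alkyne, C8 carries a boron atom with two methoxy groups on it, and C7 carries a hydrogen. What lies next to C10 and C2? The azine is a six-membered ring of two carbons and four nitrogens, with the two carbons opposite each other. N1 and N6 are the neighbours of C10, N4 and N9 are the neighbours of C2, and the ring joins N1 to N4 and N6 to N9. Which bonds change? C10-C8 forms and C2-C7 forms. C8-C7 drops to a double bond. Each of C10-N1, C10-N6, N4-C2 and N9-C2 drops to a single bond, and each of N1-N4 and N6-N9 rises to a double bond. What is new in the product? You now have a bicyclic skeleton: three two-atom bridges link C10 and C2, and each of these two carbons is a saturated bridgehead that bears two nitrogens and one alkene carbon. The class here is one where two molecules meet at the saddle point; the barriers stand above the separated molecules, and B3LYP-D3(BJ)/def2-SVP supplied energies, geometries and harmonic frequencies, for ideal gases at 298.15 K, 1 atm each. A free energy of activation holds more than the electronic barrier: the changes in zero-point energy and thermal enthalpy, and the entropy change times minus the temperature. The electronic barrier of this step, 10.2 kcal/mol, becomes 26.2 kcal/mol in free energy: the correction amounts to +16.0 kcal/mol. Two molecules become one unit at the saddle point, so free motion turns into vibration: the entropy term alone comes to +15.5 kcal/mol. 182 of this class's steps give a median correction of +14.5 kcal/mol; their middle four fifths span +12.5 kcal/mol to +16.4 kcal/mol; the step told here lies inside that range. With 14.5 kcal/mol added, the electronic barrier met the barrier in free energy within 2.0 kcal/mol in at least four of five counted steps; the same serves for a further step of the class. Tried on this step: 10.2 kcal/mol and 14.5 kcal/mol add up to 24.7 kcal/mol; the calculation gives 26.2 kcal/mol: 1.5 kcal/mol off, inside the margin.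

How often such an estimate holds was counted on some computed cases of the class; for further cases it may hold less often.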